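In `C[C@:6](O)([O:4]O)[CH:8]=[O:5]>>C[C@@:6]1(O)[O:5][C@H:8]1[O:4]O`, C6 of the reactant carries a methyl group, a hydroxyl group and a hydroperoxy group bound through O4, and its neighbour C8 is an aldehyde carbon with one hydrogen and a double bond to O5. The bonds that change in this step: two carbon-oxygen bonds form, a carbon-oxygen bond breaks and a carbon-oxygen double bond becomes a single bond; the members of its class, steps that start from one molecule, drawn from two public data sets and recomputed here, share this pattern. For the class it counts which bonds change and which of them share an atom, nothing else in the molecule; no member has more than 10 non-hydrogen atoms. Each of the two reacting carbons carries oxygen as drawn: two oxygens on C6, one on C8. Reactant and product are isomers. C6 and C8 are directly bonded, so O4 lands on the neighbouring carbon. C6-O4 breaks and C8-O4 forms, which hands the hydroperoxy group from C6 to C8. C8-O5 drops to a single bond and C6-O5 forms, and O5 stops being an aldehyde oxygen. The ring of the reacting atoms at the saddle point has four atoms: C6, O4, C8 and O5. What is new in the product is an epoxide, a ring of three atoms made of C6, O5 and C8, with the hydroperoxy group on C8 beside its one hydrogen, and the methyl and hydroxyl groups on C6. C8, with four different groups on it, is a new stereocentre, drawn with a defined configuration. Both barriers are electronic energies in the gas phase, counted from the minimum at the reactant end of the path, on geometries from B3LYP-D3(BJ)/def2-SVP. Between M06-2X/def2-TZVP and ωB97M-V/def2-TZVP this step's barrier moves by -2.9 kcal/mol: from 55.5 kcal/mol to 52.6 kcal/mol. The 72 steps of its class computed alike show -3.0 kcal/mol in the median for that change, eight of ten between -3.9 kcal/mol and -2.4 kcal/mol: this step lies inside that span. For a next step of this class computed alike, add the class's median to its barrier at M06-2X/def2-TZVP and allow 0.9 kcal/mol either way for the barrier at ωB97M-V/def2-TZVP: eight of ten or more of the counted steps lay inside. On this step itself the barrier at M06-2X/def2-TZVP lies 2.9 kcal/mol from the one at ωB97M-V/def2-TZVP; the median added brings it to 52.5 kcal/mol, 0.1 kcal/mol away: within the allowance. This step is itself among the 72 steps counted.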